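On seeing `COc1cc(cc(c1OC)OC)[C:5](/[C:2](=[CH:3]/c1cc(F)c(OC)cc1)C)=[CH2:6].C[C:7](C)C>>c1(cc(OC)c(c(c1)OC)OC)[C:5](/[C:2](=[CH:3]/c1cc(c(OC)cc1)F)C)[CH2:6][C:7](C)(C)C`, the forecaster reasoned that a nucleophilic tertiary radical would meet an open terminal carbon at C6. The step is an addition of a carbon radical at the unsubstituted end of a vinyl arene. As drawn, C6 is doubly bonded to C5, C5 carries the trimethoxyphenyl ring and is joined to C2, and C2 carries a methyl group and is doubly bonded to C3, which bears the fluorinated methoxyphenyl ring. The C6-C7 bond forms, and the product `C/[C:2]([C:5](c1cc(c(c(OC)c1)OC)OC)[CH2:6][C:7](C)(C)C)=[CH:3]\c1cc(F)c(cc1)OC` carries its unpaired electron on C5.

The forecaster reasoned that an unpaired electron on C5 would be stabilised by the trimethoxyphenyl ring and by the neighbouring double bond. Such a delocalised radical should make the step clearly exothermic, and a strongly exothermic addition should have an early transition state with a long forming bond. Other factors were expected to keep the barrier from being very small. The forecaster argued that polar assistance would be weak, because the radical was electron-rich and the alkene carried electron-donating methoxy groups and no strong acceptor. The single fluorine was thought to give scant help from its distant position. The methyl group on C2 and the aryl group on C5 should twist the diene and the ring out of full conjugation, so only part of the delocalisation should be felt at the saddle point. The three methyl groups of the radical should add some repulsion as well. The loss of low-frequency motion at the tighter transition state should add a further free-energy cost to the electronic barrier. The forecaster concluded with one value for the barrier and one for the C6-C7 distance at the saddle point.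

Turning to the calculation, the zero is the complex of both partners, with gas-phase free energy (Grimme's treatment of low modes, at 298 K and 1 atm). The source of coordinates and energies is the neural network potential OrbMol v2.

The addition at C6 has a barrier that comes to 7.0 kcal/mol. The blind guess of 8.0 kcal/mol for the barrier lies 1.0 kcal/mol over the calculated value. The step as a whole comes with a reaction energy of -26.2 kcal/mol from one end of the path to the other. The barrier is counted from a single arrangement and conformer of the partners, and a lower one may exist.

The geometries come next. The bond C6-C5 shows C6-C5 measuring 1.33 Å at the start of the path, a C6-C5 distance of 1.36 Å in the transition state and a C6-C5 distance of 1.51 Å at the path's end. Across C5-C2 the optimised structures have C5-C2 measuring 1.49 Å at the reactant end, a C5-C2 distance of 1.47 Å at the saddle and a C5-C2 distance of 1.39 Å at the product end. For C2-C3 the computation finds a C2-C3 separation of 1.34 Å at the path's start, a C2-C3 distance of 1.35 Å at the transition state and a C2-C3 distance of 1.40 Å at the end of the path. The new bond comes to a C6-C7 distance of 1.55 Å at the end of the path, set against a C6-C7 distance of 2.36 Å at the transition state. The forecast of 2.32 Å for C6-C7 is 0.04 Å shorter than the calculated value. The potential imitates ωB97M-V/def2-TZVPD.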